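The cyanomethyl member: `N#CC[N:8]=[N+:2]=[N-:6].CC/[CH:4]=[CH:9]/C=O>>CC[C@@H:4]1[N:6]=[N:2][N:8](CC#N)[C@H:9]1C=O`

The ethyl member: `CC[N:8]=[N+:2]=[N-:6].CC/[CH:4]=[CH:9]/C=O>>CC[N:8]1[N:2]=[N:6][C@@H:4](CC)[C@@H:9]1C=O`

One class holds both reactions shown: taken from left to right as drawn, either one is a 1,3-dipolar cycloaddition of an azide to an alkene.

Same in both: the left-hand side holds an alkene with an ethyl group on C4 and an aldehyde group on C9, plus an azide chain N8, N2, N6 with a positive formal charge on N2 and a negative one on N6. The azide is cyanomethyl azide in the cyanomethyl member and ethyl azide in the ethyl member. Each right-hand side is one molecule with a five-membered ring of N8, N2, N6, C4 and C9, and the two formal charges are gone. Two bonds form that the left-hand side lacks: N8-C9 and N6-C4. No bond breaks outright. N8-N2 drops to a single bond, and C9-C4 drops to a single bond. The one changed group is the substituent on N8: cyanomethyl in the cyanomethyl member, ethyl in the ethyl member. On the left it is attached to the azide's end nitrogen N8, on the right to the ring nitrogen N8, an atom whose bonds change. In the cyanomethyl group, a methylene carbon bonded to N8 carries the cyano group, two bonds from N8. In the ethyl group, the methylene carbon bonded to N8 carries a methyl end.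

The four numbers rest on the structures optimised at B3LYP-D3(BJ)/def2-SVP; which member has the lower, that is the more negative, reaction energy is said only for differences above 1.0 kcal/mol; both reaction energies are defined alike: the difference between the separate, relaxed molecules of the two sides, with the left-hand side subtracted; the reaction energies compared are electronic ones, for the gas phase.

The reaction energies at B3LYP/def2-SVP are -19.0 kcal/mol (the cyanomethyl member) and -17.2 kcal/mol (the ethyl member); the cyanomethyl member's reaction energy is the lower of the two, by 1.8 kcal/mol.

The cyanomethyl member's reaction energy at B3LYP-D3(BJ)/def2-SVP amounts to -26.6 kcal/mol, the ethyl member's to -24.6 kcal/mol; the two differ by 2.0 kcal/mol, with the cyanomethyl member the lower.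

Run the ethyl member's reaction forwards and the cyanomethyl member's backwards, on paper: the energy of that exchange is the ethyl member's reaction energy less the cyanomethyl member's.

Putting B3LYP-D3(BJ)/def2-SVP in place of B3LYP/def2-SVP shifts the cyanomethyl member's reaction energy by -7.6 kcal/mol and the ethyl member's by -7.4 kcal/mol; the difference between the two changes by 0.2 kcal/mol, from +1.8 kcal/mol to +2.0 kcal/mol.

For 490 pairs from 505 reactions of the class, the median sizes are 7.2 kcal/mol for the shift of a reaction energy and 0.7 kcal/mol for the change of a difference; in eight pairs out of ten the change stays at 1.2 kcal/mol or less; ranking is possible at B3LYP/def2-SVP for 353 pairs: at B3LYP-D3(BJ)/def2-SVP the ranking comes out the same in 310, opposite in none, too close to call in 43; that count includes this pair.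

For a pair of the class that was not counted, estimate the difference at B3LYP-D3(BJ)/def2-SVP by the one at B3LYP/def2-SVP; eight times out of ten the two lie within 1.2 kcal/mol; of the 353 ranked pairs the ranking survives in 310; the 0.7 kcal/mol of a difference compares with 7.2 kcal/mol for a reaction energy on its own: at least double; agreement between the two settings is counted; the accuracy of either level is a separate matter.

For this pair the rule is off by 0.2 kcal/mol, a miss within the 1.2 kcal/mol that covers eight pairs in ten; the ranking is the same both times: the cyanomethyl member lies lower at B3LYP/def2-SVP and at B3LYP-D3(BJ)/def2-SVP.

How often such an estimate holds was counted on some computed cases of the class; for further cases it may hold less often.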